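Student: What does this molecule do, and how high is the barrier on the way?

Tutor: Let us begin with the drawing, and read it slowly: `CC[C:8]#[N+:9][CH-:10][C:7]1=[C:3]([CH3:6])CCC1>>CC/[CH:8]=[N:9]/[CH:10]=[C:7]1/CCC[C:3]1=[CH2:6]`. On the left, C8 carries an ethyl group and is joined to N9 by a triple bond. N9 bears the positive charge and is joined to C10, which bears the negative charge and one hydrogen. C10 is joined to C7. The molecule holds a five-membered carbon ring. C7 and C3 both belong to that ring and are joined by a double bond. C3 carries a methyl group, whose carbon is C6, and H6 is one of the hydrogens on C6.

On the right, the former H6 stands on C8, and C6 is a methylene end on C3. C10 is joined to C7 by a double bond, and the ring still holds C3 and C7. Count the chain from C6 through C3, C7, C10 and N9 to C8 and you reach six atoms.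

The step drawn here, read from left to right, is a [1,6] shift of hydrogen from a methyl group, cis to the dipole on the far carbon of the vinyl group, to the nitrile carbon of a C-vinyl nitrile ylide, giving a 2-azatriene.

Two drawn changes involve H6: H6-C6 breaks and H6-C8 forms. In the same drawing, C6-C3 rises to a double bond, C7-C10 rises to a double bond, C3-C7 drops to a single bond and C8-N9 drops from a triple to a double bond.

Now for the numbers: unless something else is named, an energy here is an electronic energy at B3LYP-D3(BJ)/def2-SVP in the gas phase and a barrier is counted from the minimum at the reactant end of the path. For the bonds, bond orders are Wiberg bond orders in the IAO basis and charges are IAO charges. The path has a single stage.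

Where on that path does the transition state lie? The transition state lies at 63% of the stretch of the path in which the bonds change. Now look at H6, C6 and C8: once 63% of the stretch of the path in which the bonds change lies behind, the electronic energy at B3LYP-D3(BJ)/def2-SVP in the gas phase has come to 13.7 kcal/mol above the minimum at the reactant end of the path; H6-C8 measures 1.41 Å (bond order 0.42), H6-C6 measures 1.33 Å (0.51).

How far have the forming and breaking bonds come at that point? At the transition state the two forming and breaking bonds stand, on average, at 46% of their change in bond order; under 40% counts as early and over 60% as late, so it is central; the per cent of the stretch measures something else, the place on the way.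

How high is the barrier you asked about? The calculation gives a barrier of 13.7 kcal/mol at B3LYP-D3(BJ)/def2-SVP in the gas phase, in electronic energy, above the minimum at the reactant end of the path. Beside it stands a barrier of 16.5 kcal/mol at ωB97M-V/def2-TZVP//B3LYP-D3(BJ)/def2-SVP in the gas phase, in electronic energy, above the minimum at the reactant end of the path.

Past the transition state, look again at H6, C8 and C6: once 99% of the stretch of the path in which the bonds change lies behind, the electronic energy at B3LYP-D3(BJ)/def2-SVP in the gas phase has come to 0.8 kcal/mol below the minimum at the reactant end of the path; H6-C8 measures 1.10 Å (bond order 0.87), H6-C6 measures 2.02 Å (0.05).

The point at 99% of that stretch is not the path's end: its energy stands 21.7 kcal/mol above the minimum at the product end of the path. For the step, the calculation finds a reaction energy of -22.5 kcal/mol at B3LYP-D3(BJ)/def2-SVP in the gas phase, in electronic energy, between the minima at the two ends of the path.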